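I start with the drawing and read it slowly: `O=[C:4]=[CH2:9].CSC=[C:5]=[O:1]>>CS/C=[C:5]1/[CH2:9][C:4](=O)[O:1]1`. Two ketenes stand on the left. One partner is `[CH2:9]=[C:4]=O`. Its central carbon is C4, which carries a carbonyl oxygen and a double bond to C9. C9 is a methylene end, with two hydrogens on it and nothing else. The other partner is `CSC=[C:5]=[O:1]`. Its central carbon is C5, double-bonded to O1 on one side. On the other side C5 has a double bond to a carbon bearing one hydrogen and the methylthio group. So the sulfur group sits next to C5 and stays one atom away from the reacting centre.

The molecule on the right is `CS/C=[C:5]1/[CH2:9][C:4](=O)[O:1]1`, and it holds a ring of four atoms. Going round that ring I meet C5, C9, C4 and O1. C4 keeps its carbonyl oxygen. C5 keeps its outward double bond to the carbon with the methylthio group. Every heavy atom on the left comes back on the right. Now the bond changes. C9-C5 forms. C4-O1 forms, so the ring closes. C9-C4 drops to a single bond. C5-O1 drops to a single bond as well. I commit to that map before any number, and I keep these labels from here on.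

As drawn, from left to right, this step is a [2+2] cycloaddition of two ketenes to a 4-alkylidene beta-lactone (the diketene type).

What would one expect from the structures alone? The forecaster reasoned that C9 would be the nucleophilic end of its ketene. It reasoned that C5 would be the most electrophilic site of the other ketene. The forecaster expected attack of C9 on C5 to be the natural opening event. That attack should push electron density onto O1 and should leave C4 acylium-like. O1 would then close onto C4. The forecaster concluded that C9-C5 would change before C4-O1. The forecaster pictured a path in two stages, with a stretch behind the saddle before the oxygen would swing in. The forecaster judged that the saddle would lie near the middle of the path. It reasoned that the first bond would be largely formed there and that the second would have barely begun. It expected a cost from the loss of ketene conjugation and from bringing two neutral partners into a four-center arrangement.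

Now I walk the path from the reactant end. I fix my terms before I read anything off it. By bond order is meant the Wiberg bond order in the IAO basis, by charge the IAO charge. Barriers are counted from the complex of the two partners; unless something else is named they are given in electronic energy, in the gas phase, at B3LYP-D3(BJ)/def2-SVP.

Two bonds are worth watching, the two new ones. I stop partway up the climb and look at both.

At 25% of the stretch of the path in which the bonds change the electronic energy at B3LYP-D3(BJ)/def2-SVP in the gas phase is 18.3 kcal/mol above the complex of the two partners, with C9-C5 at 1.90 Å (bond order 0.43), C4-O1 at 2.84 Å (0.06).

Next I want the top of the climb. Where does the transition state lie? The transition state lies at 52% of the stretch of the path in which the bonds change. I look at the same two bonds there.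

At 52% of the stretch of the path in which the bonds change the electronic energy at B3LYP-D3(BJ)/def2-SVP in the gas phase is 22.9 kcal/mol above the complex of the two partners, with C9-C5 at 1.59 Å (bond order 0.80), C4-O1 at 2.38 Å (0.17).

The point at 52% of that stretch is not the path's end: its energy stands 45.8 kcal/mol above the minimum at the product end of the path. The calculation gives a -22.9 kcal/mol reaction energy in electronic energy between the minima at the two ends of the path at B3LYP-D3(BJ)/def2-SVP in the gas phase.

How high is the step, then? I write it down as a 22.9 kcal/mol barrier in electronic energy above the complex of the two partners at B3LYP-D3(BJ)/def2-SVP in the gas phase. Beside it I set a 25.1 kcal/mol barrier in electronic energy above the complex of the two partners at ωB97M-V/def2-TZVP//B3LYP-D3(BJ)/def2-SVP in the gas phase.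

Now the height. The blind forecast of 28.0 kcal/mol for the barrier in electronic energy above the complex of the two partners at B3LYP-D3(BJ)/def2-SVP in the gas phase came out 5.1 kcal/mol too high.

Where the saddle sits comes next. The blind forecast that the transition state would be central holds: judged by how far the bond changes have come, the transition state is central.

How far apart do the two new bonds run? C9-C5 is half changed at 28% of the stretch of the path in which the bonds change. C4-O1 is half changed at 74% of that stretch. At the transition state, C4-O1 is less advanced than C9-C5. As for the sequence, the blind forecast that C9-C5 would change before C4-O1 along the path holds: along the path C4-O1 lags behind C9-C5.

And the shape of the path?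

The forecast that the path would run in two stages does not hold: along the path the bonds change in one stage.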